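The dimethoxymethyl member: `COC(OC)[S@@+:7]([CH2-:8])[C:2](C)(C)[CH3:3]>>COC(OC)[S:7][CH3:8].C[C:2](C)=[CH2:3]`

The 4-cyanophenyl member: `C[C:2](C)([S@@+:7](c1ccc(C#N)cc1)[CH2-:8])[CH3:3]>>N#Cc1ccc([S:7][CH3:8])cc1.C[C:2](C)=[CH2:3]`

The two reactions drawn here belong to one class: read from left to right, each is an alpha',beta elimination of a free sulfonium ylide over five centres, the ylide carbon taking the beta hydrogen, giving an alkene and a sulfide.

The single change between the two structures is the group on S7: a dimethoxymethyl group in the dimethoxymethyl member, a 4-cyanophenyl group in the 4-cyanophenyl member. Apart from this group, the two reactants are drawn alike. S7 carries a formal positive charge and is bonded to the varied group, to C8 and to C2. C8 is a methylene carbon with a formal negative charge. C2 is the central carbon of a tert-butyl group, and C3 is one of its three methyl carbons, with H3 as one of the hydrogens on C3. In both members, H3-C8 forms, while H3-C3 and C2-S7 break; C3-C2 rises to a double bond. The varied group stands directly on S7, an atom that loses a bond, and none of its own bonds form or break. In the dimethoxymethyl member, S7 is attached to a carbon bearing two methoxy groups; in the 4-cyanophenyl member, it is attached to a benzene ring with the cyano group in the para position. Both reactions give isobutene, containing C2 and C3. The second product is a methyl sulfide, in which C8 and H3 are part of the methyl group on S7 and the varied group remains in place.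

At 1.0 kcal/mol or less a gap counts as too close to call; a barrier means, for both members, the height above the reactant at its lowest located minimum; all barriers here are electronic energies in the gas phase; the geometries come from B3LYP-D3(BJ)/def2-SVP for both levels. For the dimethoxymethyl member the barrier at B3LYP-D3(BJ)/def2-SVP is 10.8 kcal/mol, for the 4-cyanophenyl member it is 9.5 kcal/mol: the two lie 1.3 kcal/mol apart, and the 4-cyanophenyl member has the lower barrier. The dimethoxymethyl member comes to a barrier of 19.3 kcal/mol at ωB97M-V/def2-TZVP, the 4-cyanophenyl member to one of 19.3 kcal/mol: the two are the same to the tenth, too close to call. Going from B3LYP-D3(BJ)/def2-SVP to ωB97M-V/def2-TZVP, the barrier of the dimethoxymethyl member moves by +8.5 kcal/mol, that of the 4-cyanophenyl member by +9.8 kcal/mol; the gap, the 4-cyanophenyl member's barrier less the dimethoxymethyl member's, goes from -1.3 kcal/mol to 0.0 kcal/mol: a move of 1.3 kcal/mol. With 40 pairs of 33 reactions of this class counted, a single barrier moves by a median of 9.7 kcal/mol, the gap of a pair by a median of 0.8 kcal/mol, signs left aside; eight of ten gaps stay within 1.2 kcal/mol; where the gap is called at B3LYP-D3(BJ)/def2-SVP, in 24 pairs, the order holds at ωB97M-V/def2-TZVP in 21, turns in none and is too close to call in 3; this pair is among those counted. As for a further pair of this class, what the gap is at B3LYP-D3(BJ)/def2-SVP serves as the estimate at ωB97M-V/def2-TZVP, and eight of ten stay within 1.2 kcal/mol of that; a barrier by itself moves by 9.7 kcal/mol in the median, at least twice as far as a gap (0.8 kcal/mol); these numbers are on the change of level alone, not on how true either level is. Here the gap moves by 1.3 kcal/mol, which is beyond the allowance of 1.2 kcal/mol; the 4-cyanophenyl member has the lower barrier at B3LYP-D3(BJ)/def2-SVP; at ωB97M-V/def2-TZVP the two are too close to call.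

How often such an estimate holds was counted on some computed cases of the class; for further cases it may hold less often.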